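The ring of six reacting atoms at the saddle point of `C/[C:3](=[CH:7]/O)[NH:2]C.[H]/[N:1]=[CH:9]/O>>C/[C:3]([CH:7](O)[CH:9](O)[NH2:1])=[N:2]/C` runs through C3, C7, C9, N1, H2 and N2. In the drawn structures, the molecule `C[NH:2]/[C:3](C)=[CH:7]\O` has a methyl group and the nitrogen N2 on C3, a hydroxyl group on C7, and a methyl group and the hydrogen H2 on N2. Its partner `[H]/[N:1]=[CH:9]/O` has a carbon-nitrogen double bond, C9-N1, with a hydroxyl group on C9. Two bonds form in this step: C7-C9 forms between the two molecules, and N1-H2 forms on the nitrogen of the partner. N2-H2 breaks, and H2 passes from N2 to N1. C7-C3 drops to a single bond, C3-N2 rises to a double bond, and C9-N1 drops to a single bond. The product `C/[N:2]=[C:3](/C)[CH:7](O)[CH:9]([NH2:1])O` has hydroxyl groups on C7 and C9 and an amino group on C9.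

The saddle point and the minima on both sides were optimised at B3LYP-D3(BJ)/def2-SVP in the gas phase, and every other level below is a single point on those geometries. How high is the barrier of this step? How far does that number differ from level to level, and in which direction? Barriers are counted from the separated molecules; unless something else is named they are given in electronic energy, in the gas phase, at B3LYP-D3(BJ)/def2-SVP.

The first shift to take is that of the dispersion term: at B3LYP-D3(BJ)/def2-SVP, in electronic energy, the D3(BJ) dispersion term lowers the barrier, counted from the separated molecules, by 7.5 kcal/mol. Two other levels remain, each with a new functional and a new basis set. For the first of them, in electronic energy in the gas phase, the change from B3LYP-D3(BJ)/def2-SVP to M06-2X/def2-TZVP//B3LYP-D3(BJ)/def2-SVP raises the barrier, counted from the separated molecules, by 6.1 kcal/mol. For the second, in electronic energy in the gas phase, the change from B3LYP-D3(BJ)/def2-SVP to ωB97M-V/def2-TZVP//B3LYP-D3(BJ)/def2-SVP raises the barrier, counted from the separated molecules, by 7.9 kcal/mol.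

With the shifts in hand, the barriers themselves come next. For the optimised structures themselves the calculation gives a barrier of 28.9 kcal/mol in electronic energy above the separated molecules at B3LYP-D3(BJ)/def2-SVP in the gas phase. The single point that leaves out the dispersion term yields a barrier of 36.4 kcal/mol in electronic energy above the separated molecules at B3LYP/def2-SVP//B3LYP-D3(BJ)/def2-SVP in the gas phase. The next single point comes with a barrier of 35.0 kcal/mol in electronic energy above the separated molecules at M06-2X/def2-TZVP//B3LYP-D3(BJ)/def2-SVP in the gas phase. Last comes a barrier of 36.9 kcal/mol in electronic energy above the separated molecules at ωB97M-V/def2-TZVP//B3LYP-D3(BJ)/def2-SVP in the gas phase.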